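How does this four-membered ring open, and does it matter whether the Z-imine or the E-imine comes out of it?

Let us begin with what the two paths share, and keep the drawing in front of us. The starting molecule is a four-membered ring, `CO[C:7]1=[N:1][C@@H:3](c2ccncc2)[CH2:4]1`. The ring atoms are N1, C3, C4 and C7. C7 carries the methoxy group and is double-bonded to N1. C3 carries the pyridine ring and one hydrogen, and C4 is a methylene.

Now walk around the ring and ask what has to change for it to open into a chain. C4-C3 breaks. C4-C7 rises to a double bond. N1-C3 rises to a double bond as well, and C7-N1 drops to a single bond. The methoxy group stays on C7 and the pyridine ring stays on C3. Both paths share this whole list of bonds, and each path is drawn as one reaction step.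

The difference lies in the name of the product. Look at the new double bond between N1 and C3. In the Z-imine, C7 and the pyridine ring stand on one side of N1-C3; in the E-imine, they stand on opposite sides. The Z-imine path is written `CO[C:7]1=[N:1][C@@H:3](c2ccncc2)[CH2:4]1>>CO[C:7](/[N:1]=[CH:3]\c1ccncc1)=[CH2:4]`. The E-imine path is written `CO[C:7]1=[N:1][C@H:3](c2ccncc2)[CH2:4]1>>CO[C:7](/[N:1]=[CH:3]/c1ccncc1)=[CH2:4]`. Compare the two reactant sides and you will see that the drawings differ only in the stereo mark at C3. These are mirror images, and the hand drawn is arbitrary: either enantiomer can take either path.

One convention for all that comes next: charges are IAO charges and bond orders are Wiberg bond orders in the IAO basis, at B3LYP-D3(BJ)/def2-SVP.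

So four questions stand open. How long is C4-C3 at each transition state? What charges do C4 and C3 carry there? How high is each barrier? And what can we name that sets the two transition states apart?

Take the Z-imine path and begin with the bond that breaks: the calculation finds C4-C3 at 2.22 Å at the Z-imine transition state. The two ends of that bond are the atoms to watch, and the same structure has C4 with a charge of -0.37 e, alongside C3 with a charge of 0.07 e.

Now give the other path the same look. Its optimised structure has C4-C3 at 2.17 Å at the E-imine transition state. Turning to the two ends of the bond once more, we meet C4 with a charge of -0.38 e, alongside C3 with a charge of 0.05 e.

With both structures in view, we can ask how high they stand, and that needs one more convention: barriers are counted from the reactant at its lowest located minimum; unless something else is named they are given in electronic energy, in the gas phase, at ωB97M-V/def2-TZVP//B3LYP-D3(BJ)/def2-SVP. Placing the two paths side by side, from the E-imine path to the Z-imine path the barrier in electronic energy above the reactant at its lowest located minimum at ωB97M-V/def2-TZVP//B3LYP-D3(BJ)/def2-SVP in the gas phase goes up by 7.0 kcal/mol, from 35.3 kcal/mol to 42.3 kcal/mol. The verdict of these numbers is that the E-imine path is favoured over the Z-imine path, of the paths computed.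

What sets the two transition states apart? Go back to the breaking bond, where C4-C3 at the Z-imine transition state, 2.22 Å, is longer than that bond at the E-imine transition state, 2.17 Å. Do the charges at the methylene end differ? Here the charge on C4 at the E-imine transition state, -0.38 e, and that at the Z-imine transition state, -0.37 e, are about the same. Where does each transition state stand on the way from ring to chain? In the calculation, the transition state is central in both paths. And how do the two open chains compare with the ring they came from? For the end points, the reaction energy in electronic energy between the separate, relaxed molecules of the two sides at ωB97M-V/def2-TZVP//B3LYP-D3(BJ)/def2-SVP in the gas phase on the Z-imine path, 9.7 kcal/mol, is higher than that on the E-imine path, 2.4 kcal/mol.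

One last thing to look at is the pair of barriers at the level of the geometries themselves. There, the barrier in electronic energy above the reactant at its lowest located minimum at B3LYP-D3(BJ)/def2-SVP in the gas phase on the E-imine path, 29.9 kcal/mol, is lower than that on the Z-imine path, 36.6 kcal/mol.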